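In `CN1C[CH2:3][C:6]1(C)[C-:8]=[NH2+:5]>>CN1C[CH2:3][C:8]([NH2:5])=[C:6]1C`, C6 carries a methyl group, the ring nitrogen and the methylene carbon C3, and its fourth bond goes out of the ring to C8. In this step, as in every member of its class, a carbon-carbon bond forms, a carbon-carbon bond breaks, a carbon-carbon single bond becomes a double bond and a carbon-nitrogen double bond becomes a single bond; the members are steps that start from one molecule, all from a public data set and recomputed here. The class takes in which changing bonds share an atom and leaves out all else in a structure; in size the members go up to 10 non-hydrogen atoms. The reactant is a four-membered ring of one nitrogen and three carbons. The ring nitrogen bears a methyl group of its own and is joined to C6 on one side and to a methylene carbon on the other, and that methylene carbon is bonded to C3. C8 bears no hydrogen and is drawn with a formal negative charge; N5, double-bonded to it, bears two hydrogens and a formal positive charge. C3-C6 breaks and C3-C8 forms, which hands the methylene carbon C3 from the ring carbon C6 to the carbon outside the ring. C6-C8 rises to a double bond and C8-N5 drops to a single bond. The product is an uncharged five-membered ring that now takes in C8; C8 bears the amino group N5 beside C3, and C6 bears its methyl group beside the ring nitrogen. Both barriers are electronic energies in the gas phase, counted from the minimum at the reactant end of the path, on geometries from B3LYP-D3(BJ)/def2-SVP. The barrier of this step: 29.3 kcal/mol at B3LYP/def2-SVP; 29.5 kcal/mol at B3LYP-D3(BJ)/def2-SVP; the move, +0.2 kcal/mol. Among the 137 steps of its class computed alike the median move is +0.2 kcal/mol; between -0.4 kcal/mol and +0.6 kcal/mol lie eight of ten: this step lies inside that span. +0.2 kcal/mol: so small is the class's median move between B3LYP/def2-SVP and B3LYP-D3(BJ)/def2-SVP; for a next step of this class computed alike the allowance is what matters, 0.6 kcal/mol around the barrier at B3LYP/def2-SVP with the median added; eight of ten or more of the counted steps lay inside. Two distances for this step: 0.2 kcal/mol between its barriers at B3LYP/def2-SVP and at B3LYP-D3(BJ)/def2-SVP as they stand, 0.0 kcal/mol once the median is added (29.5 kcal/mol): the latter is within the allowance. This step is one of the 137 steps counted.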